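`C[C:8]#[CH:9].c1cc([S:6][OH:1])ccn1`

Start with what sits where. On the alkyne, C8 carries a methyl group and C9 is the terminal carbon, with its own hydrogen. On the other partner, S6 carries a pyridine ring, attached at the carbon across from the ring nitrogen, and it also carries O1, which in turn carries H1. The whole change, as drawn, is `C[C:8]#[CH:9].c1cc([S:6][OH:1])ccn1>>C/[CH:8]=[CH:9]/[S@:6](c1ccncc1)=[O:1]`.

The step drawn here, read from left to right, is a syn addition of a sulfenic acid to an alkyne over five centres, giving the vinyl sulfoxide.

Comparing the two sides of the drawing, C8-H1 forms, C9-S6 forms, and O1-H1 breaks. C8-C9 is drawn triple on the left and double on the right. The carbon with the methyl group picks up the hydrogen, and the terminal carbon picks up the sulfur. The pyridine ring stays on the sulfur throughout, and the oxygen stays there too, now drawn with a double bond to it.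

As someone who plans reactions, I want the level beside every barrier figure. Two things are open here. How high is the saddle point between these two sides? And how much does that figure change from one level to another?

The saddle point and the minima on both sides were optimised at B3LYP-D3(BJ)/def2-SVP in gas phase. The other two levels, M06-2X/6-31G(d) and ωB97M-V/def2-TZVP, are single points on those geometries. Unless something else is named, an energy here is an electronic energy at B3LYP-D3(BJ)/def2-SVP in the gas phase and a barrier is counted from the separated molecules.

Take the shifts in that order. For the first of the single-point levels, from B3LYP-D3(BJ)/def2-SVP to M06-2X/6-31G(d)//B3LYP-D3(BJ)/def2-SVP the barrier, counted from the separated molecules, rises by 5.3 kcal/mol; both barriers are in electronic energy in the gas phase. For the second, from B3LYP-D3(BJ)/def2-SVP to ωB97M-V/def2-TZVP//B3LYP-D3(BJ)/def2-SVP the barrier, counted from the separated molecules, rises by 5.4 kcal/mol; both barriers are in electronic energy in the gas phase.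

Now the figures themselves, for this one saddle point: the barrier in electronic energy above the separated molecules in the gas phase, always with the saddle point and the minima on both sides as optimised at B3LYP-D3(BJ)/def2-SVP, comes to 12.4 kcal/mol at B3LYP-D3(BJ)/def2-SVP, 17.7 kcal/mol at M06-2X/6-31G(d) and 17.8 kcal/mol at ωB97M-V/def2-TZVP.

And the overall balance between the two sides of the drawing? The calculation starts with a reaction energy of -21.5 kcal/mol at B3LYP-D3(BJ)/def2-SVP in the gas phase, in electronic energy, between the separate, relaxed molecules of the two sides. Next comes a reaction energy of -22.2 kcal/mol at M06-2X/6-31G(d)//B3LYP-D3(BJ)/def2-SVP in the gas phase, in electronic energy, between the separate, relaxed molecules of the two sides. The third entry is a reaction energy of -26.3 kcal/mol at ωB97M-V/def2-TZVP//B3LYP-D3(BJ)/def2-SVP in the gas phase, in electronic energy, between the separate, relaxed molecules of the two sides.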